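The bonds that have to be made and broken all stand in this drawing: `CC(=O)[C@@:5]1(C(F)(F)F)[CH2:4][C:1](=O)[O:2]1>>CC(=O)[C:5](C(F)(F)F)=[O:2].O=[C:1]=[CH2:4]`. The step drawn here, read from left to right, is a [2+2] cycloreversion of a beta-lactone to a ketene and a carbonyl compound.

On the left stands one molecule, `CC(=O)[C@@:5]1(C(F)(F)F)[CH2:4][C:1](=O)[O:2]1`, with a four-membered ring of three carbons and one oxygen. Read round from the carbonyl carbon, the ring atoms are C1, the ring oxygen O2, C5 and the methylene carbon C4. C1 bears the carbonyl oxygen that makes this ring a lactone. C5 carries an acetyl group and a trifluoromethyl group, and C4 has two hydrogens.

On the right stand two molecules. One is `CC(=O)C(=O)C(F)(F)F`, a diketone whose two carbonyl carbons are directly joined. The other is `C=C=O`, the parent ketene, with a methylene end.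

Two bonds break: C4-C5 and O2-C1. Cutting them splits the ring across, and each product takes two neighbouring ring atoms: C5 and O2 go to the diketone, C1 and C4 to the ketene. No pair of atoms that stood apart on the left is joined on the right. The new bonding lies between atoms already joined: C5-O2 rises to a double bond and becomes a ketone carbonyl, and C4-C1 rises to a double bond, the carbon-carbon double bond of the ketene. C5 is a stereocentre on the left and is none on the right.

Each reaction energy is the difference between the separate, relaxed molecules of the two sides: what the product side has, less what the reactant side has; in this class one molecule becomes two; a single level serves throughout, B3LYP-D3(BJ)/def2-SVP in the gas phase, for geometries and harmonic frequencies too; free energies are for ideal gases at 298.15 K, each species at 1 atm. A correction of -17.3 kcal/mol leads from this step's reaction energy of 36.5 kcal/mol in electronic energy to 19.2 kcal/mol in free energy. The entropy term alone comes to -13.8 kcal/mol: two molecules move and turn freely where one did, and what was vibration is now free motion; the rest of the correction, -3.5 kcal/mol, is zero-point energy and thermal enthalpy. Leaving the class aside and counting all 8,144 computed steps in which one molecule becomes two, none larger than 24 non-hydrogen atoms, -15.1 kcal/mol is the median correction, and from -17.1 kcal/mol to -13.3 kcal/mol lie four in five; without a class to go by, the estimate is the electronic reaction energy less 15.1 kcal/mol, give or take 2.0 kcal/mol. That margin comes from the steps counted, most of which lose a small molecule, and does not hold for every class: many steps that split a molecule take off about 18 kcal/mol. The 167 steps counted for this class have their median correction at -17.5 kcal/mol, and four in five of the corrections lie between -18.4 kcal/mol and -16.9 kcal/mol; this step's own correction lies inside that range. For a further step of the class: take 17.5 kcal/mol off its electronic reaction energy to obtain the one in free energy; margin 0.9 kcal/mol, that range's farthest reach from its median; what the margin covers is the correction's spread, not the error of a reaction energy. For this step the coarser estimate is 21.4 kcal/mol, the computed value 19.2 kcal/mol: 2.2 kcal/mol away, outside the coarser rule's margin of 2.0 kcal/mol. The class's rule yields 36.5 kcal/mol less 17.5 kcal/mol, that is 19.0 kcal/mol, and leaves 0.2 kcal/mol to the computed 19.2 kcal/mol: inside the class's margin of 0.9 kcal/mol; on this step the class's rule is the closer of the two.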